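Question: for the fragmentation `C[N:8]1[C:4](=O)[N:6](O)C[C:2]1=O>>O=[C:2]1C[N:6]1O.C[N:8]=[C:4]=O`, how high is the barrier, how long are the changing bonds at the saddle point, and where between the two sides does the transition state lie?

On seeing the structures, the forecaster thought of a conjugated ring being exchanged for a much poorer three-membered lactam. It reasoned that the five-membered reactant should be stabilised by its urea and imide conjugation, and that the small lactam product should have given up that kind of stabilisation. The forecaster expected the cumulene of the isocyanate to pay back only part of this cost. The barrier, it reasoned, would have to exceed the reaction energy, and poor orbital overlap in closing so small a ring while two ring bonds break should add to it. From the cost of the products the forecaster inferred that the transition state should be late, looking like the two products close to one another. The forecaster pictured the lone pair on N6 attacking the carbonyl carbon C2 while N8 departs with C4. It argued that the hydroxyl group on N6 should weaken the urea conjugation, so that N6-C4 would be easy to cleave and should be long at the transition state. The ring closure between N6 and C2 was expected to be under way there, with a distance between the reactant's separation over the methylene carbon and the bond length of the finished lactam.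

As drawn, the reactant `C[N:8]1[C:2](=O)C[N:6](O)[C:4]1=O` is a five-membered ring. The products are `O=[C:2]1C[N:6]1O`, a three-membered ring, and `C[N:8]=[C:4]=O`. N6-C2 forms. N8-C2 breaks, and N6-C4 breaks. The reacting atoms N6, C2, N8 and C4 make up a ring of four atoms at the transition state.

The saddle point and the energies are the RGD1 data set's: electronic energies at B3LYP-D3/TZVP in the gas phase, each side as the set optimised it, each molecule on its own. The set assigned the saddle point to this reaction with a trained classifier and reports no path followed from it at a DFT level. Bond orders (Wiberg, IAO basis) and IAO charges are ours, at B3LYP-D3(BJ)/def2-SVP on the set's geometries.

The geometry comes before the energies. For the closing bond, the optimised saddle point has an N6-C2 distance of 1.61 Å at the transition state. The forecast of 1.75 Å for N6-C2 came out 0.14 Å too long, which counts as a hit. The urea bond appears with an N6-C4 distance of 1.55 Å. On this bond: the forecast of 2.30 Å for N6-C4 came out 0.75 Å too long. The imide bond is the third to ask about, and N6-C4 at the transition state, 1.55 Å, is shorter than N8-C2, 2.32 Å.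

The bond orders say how far each bond has changed: N6-C2 has made 55% of its change in bond order at the transition state, N8-C2 has made 83% of its change in bond order, and N6-C4 has made 34% of its change in bond order. Over all of them, the three forming and breaking bonds have made 57% of their change in bond order on average. As to the position of the saddle point, the blind forecast that the transition state would be late does not hold: the transition state is central.

Now the energies. The calculation gives a reaction energy that comes to 67.8 kcal/mol. The way back has a reverse barrier above the separate products that comes to 17.7 kcal/mol. In the forward direction the saddle point stands at a barrier above the reactant that comes to 85.5 kcal/mol. The blind forecast of 80.0 kcal/mol for the barrier came out 5.5 kcal/mol too low.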